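The bonds to be made and broken in `FC(F)(F)[C:8]#[CH:1].c1ccc2c(c1)O[B:5]([Br:7])O2>>FC(F)(F)/[C:8](=[CH:1]/[Br:7])[B:5]1Oc2ccccc2O1` are these: C8-B5 and C1-Br7 form, and B5-Br7 breaks. As drawn, from left to right, this step is a haloboration of an alkyne, boron and the halogen adding to one side over four centres. The alkyne `FC(F)(F)[C:8]#[CH:1]` has a chain of three carbon atoms, and its triple bond joins C8 to C1. C1 is the terminal carbon and bears one hydrogen atom. C8 is the internal carbon and bears the trifluoromethyl group. The boron compound `c1ccc2c(c1)O[B:5]([Br:7])O2` is bromocatecholborane. B5 stands in a five-membered ring with two oxygen atoms and two adjacent carbon atoms of a fused benzene ring. B5 has three neighbours as drawn: the two ring oxygen atoms and Br7. Br7 is bonded to B5 alone. In the product `FC(F)(F)/[C:8](=[CH:1]/[Br:7])[B:5]1Oc2ccccc2O1`, C8-C1 is a double bond. C8 now bears B5 beside the trifluoromethyl group, and C1 bears Br7 beside its hydrogen atom. B5 has C8 as its third neighbour in place of Br7. Across the new double bond, Br7 stands cis to B5 and trans to the trifluoromethyl group. Counted from the separated molecules: electronic energies, gas phase, geometries from B3LYP-D3(BJ)/def2-SVP throughout. The barrier of this step: 22.7 kcal/mol at B3LYP-D3(BJ)/def2-SVP; 27.7 kcal/mol at B3LYP-D3(BJ)/def2-TZVP; the move, +5.0 kcal/mol. In its class, 87 steps computed alike, the same change comes to +4.1 kcal/mol in the median and to between +2.8 kcal/mol and +5.2 kcal/mol in eight of ten: this step lies inside that span. Take the barrier at B3LYP-D3(BJ)/def2-SVP of a next step computed alike and add the median of its class; the barrier at B3LYP-D3(BJ)/def2-TZVP should lie within 1.3 kcal/mol of that: in eight of ten cases or more a counted step stayed within the allowance. By themselves this step's two barriers differ by 5.0 kcal/mol; after the median is added the sum, 26.8 kcal/mol, stands 0.9 kcal/mol away, within the allowance. This step is one of the 87 steps counted.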